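The bonds to settle are those of `C1C[N+:1]([O-:6])=[CH:9]C1.FC(F)(F)[N:5]=[CH2:4]>>FC(F)(F)[N:5]1[O:6][N:1]2CCC[C@H:9]2[CH2:4]1`. C9-C4 forms and O6-N5 forms. C9-N1 drops to a single bond, and C4-N5 drops to a single bond. The step drawn here, read from left to right, is a 1,3-dipolar cycloaddition of a nitrone to an imine. This way round is computed here as a rival to the other one; whether partners of these two kinds take it in an experiment is not said here. Partner A is `[O-:6][N+:1]1=[CH:9]CCC1`, which bears N1, O6 and C9, and partner B is `[CH2:4]=[N:5]C(F)(F)F`, which bears C4 and N5.

Each new bond joins an atom of partner A to an atom of partner B. Partner A carries a ring of five atoms. In that partner, O6 holds the formal negative charge and N1 the formal positive one, while C9 bears one hydrogen. In partner B, the trifluoromethyl group stands on N5, and C4 is a methylene end. The drawing alone leaves several things open. What does the saddle point look like? Which partner gives up electrons? What does it cost to bend each partner into shape, how high is the barrier, and where does the step end?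

The transition state found in the calculation is endo, and it has a single imaginary frequency of 157i cm-1. Its geometry shows C9-C4 at 1.76 Å and O6-N5 at 2.27 Å at the transition state. The path ends with C9-C4 at 1.56 Å at the product end of the path and O6-N5 at 1.46 Å. Lengths between different pairs of atoms leave a question open, and a second measure is needed. Bond orders are Wiberg bond orders in the IAO basis and charges are IAO charges, at B3LYP-D3(BJ)/def2-SVP. With that measure, which of the two new bonds has moved further? At the transition state, C9-C4 is further along than O6-N5, because the bond order of C9-C4 at the transition state, 0.68, is larger than that of O6-N5, 0.28. How far has each one travelled? C9-C4 has covered 71% of the way to its product bond order at the transition state, and O6-N5 has covered 29% of the way to its product bond order. Where, then, does the saddle point lie between the two ends? The two forming bonds have made 50% of their change in bond order on average, and this is a central transition state. How is the motion shared out along the reaction coordinate? C9-C4 makes up 47% of the stretching of the two forming bonds in the imaginary mode, and O6-N5 makes up 53% of the stretching of the two forming bonds in the imaginary mode.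

Now the electrons. Which way do they travel between the partners? Partner A has given up 0.28 e of charge at the transition state, and partner B has taken up 0.28 e of charge at the transition state. Atom by atom, O6 carries -0.52 e on O6 at the reactant end of the path and then -0.29 e on O6 at the transition state.

Next come the energies, and their convention has to be fixed. Barriers are counted from the complex of the two partners; unless something else is named they are given in free energy (harmonic, 1 atm), in the gas phase, at PBE0-D3(BJ)/def2-SVP//B3LYP-D3(BJ)/def2-SVP. What does the bending cost each partner? The electronic distortion energy of partner A at B3LYP-D3(BJ)/def2-SVP in the gas phase, 19.1 kcal/mol, is smaller than that of partner B, 23.5 kcal/mol. Against these costs stands an electronic interaction energy of -34.7 kcal/mol between the two distorted partners at the transition state at B3LYP-D3(BJ)/def2-SVP in the gas phase.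

How high is the climb from the complex? In the calculation, the barrier in free energy (harmonic, 1 atm) above the complex of the two partners in the gas phase, always with the saddle point and the minima on both sides as optimised at B3LYP-D3(BJ)/def2-SVP, comes to 23.8 kcal/mol at B3LYP-D3(BJ)/def2-SVP, 26.9 kcal/mol at B3LYP-D3(BJ)/def2-TZVP, 26.6 kcal/mol at ωB97X-D/6-311+G(d,p), 27.8 kcal/mol at ωB97X-D/def2-TZVP and 20.3 kcal/mol at PBE0-D3(BJ)/def2-SVP. And where does the step end? The path closes with a reaction energy in free energy (harmonic, 1 atm) between the minima at the two ends of the path at PBE0-D3(BJ)/def2-SVP//B3LYP-D3(BJ)/def2-SVP in the gas phase that comes to 13.1 kcal/mol.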